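`C[C@H:1]1[C:2](=O)[CH:5]=[C:9]1c1cccc(C(F)(F)F)c1>>C/[CH:1]=[C:9](\c1cccc(C(F)(F)F)c1)[CH:5]=[C:2]=O`

`CO[C:9]1=[CH:5][C:2](=O)[C@H:1]1C>>CO/[C:9]([CH:5]=[C:2]=O)=[CH:1]\C`

Taken from left to right as drawn, the one reaction is an electrocyclic ring opening of a cyclobutenone to a vinylketene and so is the other.

The single change between the two structures is the group on C9: the 3-(trifluoromethyl)phenyl member carries a substituted benzene ring there, and the methoxy member carries an oxygen with a methyl group on it. In each member, the left-hand side is a four-membered carbon ring made up of C1, C2, C5 and C9. C1 bears a methyl group and a hydrogen, C2 is a carbonyl carbon, C5 bears a hydrogen, and C5-C9 is the double bond of the ring. The right-hand side of each member is an open chain in which C2, C5, C9 and C1 stand in that order. The C2-C1 bond breaks, and the ring is gone. C2-C5 rises to a double bond, which gives C2 two double bonds, one to C5 and one to its oxygen. C9-C1 rises to a double bond. C5-C9 drops to a single bond. On both sides of both reactions, the changed group stands directly on C9, an atom whose bonds change. In the methoxy member, the oxygen of the group is the atom bonded to C9, and the methyl group of the methoxy stands beyond it. In the 3-(trifluoromethyl)phenyl member, a carbon of the benzene ring is bonded to C9, and the trifluoromethyl group stands further off, meta to that carbon.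

Two reaction energies within 1.0 kcal/mol of each other are too close to call; otherwise the more negative one is named as the lower; gas phase and electronic energy are common to the four reaction energies; either member's reaction energy is a difference between the reactant and the product, each at its lowest located minimum: right-hand side less left-hand side; reactants and products keep the structures optimised at B3LYP-D3(BJ)/def2-SVP, at whichever level their energy is computed.

The reaction energies at B3LYP/def2-SVP are 1.3 kcal/mol (the 3-(trifluoromethyl)phenyl member) and 5.6 kcal/mol (the methoxy member); the two differ by 4.3 kcal/mol, with the 3-(trifluoromethyl)phenyl member the lower.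

At B3LYP-D3(BJ)/def2-SVP the 3-(trifluoromethyl)phenyl member shows a reaction energy of 0.1 kcal/mol, the methoxy member one of 5.1 kcal/mol: a difference of 5.0 kcal/mol, and the 3-(trifluoromethyl)phenyl member lies lower.

On paper, the methoxy member's reaction forwards and the 3-(trifluoromethyl)phenyl member's backwards add up to an exchange, whose energy is the methoxy member's reaction energy less the 3-(trifluoromethyl)phenyl member's.

Between B3LYP/def2-SVP and B3LYP-D3(BJ)/def2-SVP the shifts in reaction energy are -1.2 kcal/mol for the 3-(trifluoromethyl)phenyl member, -0.5 kcal/mol for the methoxy member: the difference goes from +4.3 kcal/mol to +5.0 kcal/mol, a change of 0.7 kcal/mol.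

In this class, where 350 pairs of 307 reactions are counted, by size, reaction energies shift by 0.6 kcal/mol in the median and differences change by 0.4 kcal/mol; eight in ten differences change by no more than 0.8 kcal/mol; a lower member is named at B3LYP/def2-SVP in 253 pairs; at B3LYP-D3(BJ)/def2-SVP that member stays lower in 238, gives way in none, and the call is too close in 15; this pair is part of that count.

Looking ahead to the next pair of this class, the difference at B3LYP/def2-SVP serves as the estimate at B3LYP-D3(BJ)/def2-SVP, to within 0.8 kcal/mol eight times out of ten; in 238 of the 253 ranked pairs the lower member stays the same; one reaction energy alone shifts by 0.6 kcal/mol in the median, more than the 0.4 kcal/mol of a difference but short of double; whether either level is right in itself, these counts do not say.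

For this pair the rule is off by 0.7 kcal/mol, a miss within the 0.8 kcal/mol that covers eight pairs in ten; at B3LYP/def2-SVP as at B3LYP-D3(BJ)/def2-SVP, the lower reaction energy belongs to the 3-(trifluoromethyl)phenyl member.

How often such an estimate holds was counted on some computed cases of the class; for further cases it may hold less often.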